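Which bonds have to be made and broken when `FC(F)(F)[C:5]1=[C:8](Br)[C@@H:9]2CC[C@H:3]1[C:2]2=[O:6]>>[O+:6]#[C-:2].FC(F)(F)[C:5]1=[CH:3]CC[CH:9]=[C:8]1Br` runs from left to right?

The step drawn here, read from left to right, is a cheletropic loss of carbon monoxide from a cyclic ketone to a diene.

Two bonds have to break, C9-C2 and C3-C2: these are the two single bonds that tie the ketone carbon C2 to the rest of the skeleton. No pair of atoms that stands apart in the reactant gets a new bond as drawn. Everything that has to be made is a change of order between atoms already joined. C9-C8 rises to a double bond, and C5-C3 rises to a double bond. C8-C5, the double bond of the reactant, drops to a single bond. C2-O6 is a double bond in the ketone and is drawn as a triple bond in carbon monoxide, with a formal positive charge on O6 and a formal negative charge on C2.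

Now the reactant itself. It is a bridged bicyclic ketone with C3 and C9 as its bridgeheads, each bearing one hydrogen. Three bridges link them: C2 with its oxygen O6, the pair C5 and C8, and a chain of two methylene groups. C5 bears the trifluoromethyl group and is bonded to C3. C8 bears the bromine and is bonded to C9. The two bonds to C2 therefore differ as drawn: one runs to the bridgehead beside the trifluoromethyl carbon, the other to the bridgehead beside the bromine carbon. Counting round C3, C5, C8, C9 and the two methylene carbons gives a six-membered ring. C2 is part of two five-membered rings, one through C5 and C8, the other through the methylene carbons.

The six-membered ring is what remains in the product, and what is new in it is a conjugated diene: C3 and C9 are now alkene carbons with one hydrogen each.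

B3LYP-D3(BJ)/def2-SVP for energies, geometries and harmonic frequencies alike, an ideal gas at 298.15 K and 1 atm; in this class one molecule passes through the saddle point, and barriers count from the reactant at its lowest located minimum.

From electronic to Gibbs free energy a barrier adds three changes: zero-point energy, thermal enthalpy, and entropy times minus the temperature.

A correction of -2.9 kcal/mol leads from 34.8 kcal/mol in electronic energy to 31.9 kcal/mol in free energy.

One molecule keeps its translation and nearly all its rotation: the entropy term alone comes to -0.7 kcal/mol.

Over 383 counted reactions of the class: a median of -3.0 kcal/mol, -3.6 kcal/mol to -2.4 kcal/mol for four in five; here it lies inside that range.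

Taking 3.0 kcal/mol off the electronic barrier of each of these reactions gave the one in free energy to within 0.6 kcal/mol in at least four cases in five: the margin to keep.

Here: 34.8 kcal/mol less 3.0 kcal/mol leaves 31.8 kcal/mol, against 31.9 kcal/mol computed: 0.1 kcal/mol apart, inside the margin.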